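`O=[C:2]1[CH2:7][CH:1]=[C:8](c2ncco2)[C@H:4](c2ccccc2)[O:9]1`

A phenyl ring sits on C4, and C4 is bonded to the ring oxygen O9. Its neighbour in the six-membered ring, C8, carries an oxazole ring. C2 holds the carbonyl oxygen and joins O9 to the methylene carbon C7, and C1 is tied to C8 by the ring's double bond.

The step as drawn is `O=[C:2]1[CH2:7][CH:1]=[C:8](c2ncco2)[C@H:4](c2ccccc2)[O:9]1>>O=[C:2]=[O:9].c1ccc(/[CH:4]=[C:8](/c2ncco2)[CH:1]=[CH2:7])cc1`. The step drawn here, read from left to right, is a retro-hetero-Diels-Alder loss of carbon dioxide from a 3,6-dihydro-2-pyranone to a diene.

Reading the two sides against each other, C7-C2 breaks and C4-O9 breaks, so the ring opens in two places and C2 leaves with both its oxygens. O9-C2 rises to a double bond. In the carbon chain that stays behind, C7-C1 rises to a double bond, C8-C4 rises to a double bond, and C1-C8 drops to a single bond. The phenyl ring on C4 and the oxazole ring on C8 now stand on one double bond of the diene.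

How high is the saddle point between these two sides, and what is the energy balance of the step? The saddle point and the minima on both sides were optimised at B3LYP-D3(BJ)/def2-SVP. Every other level below is a single point on those structures. Energies are given in electronic energy at B3LYP-D3(BJ)/def2-SVP in the gas phase, unless something else is named, and a barrier is counted from the reactant at its lowest located minimum. For the saddle point the calculation gives a barrier of 39.5 kcal/mol in electronic energy above the reactant at its lowest located minimum at B3LYP-D3(BJ)/def2-SVP in the gas phase. For the step as a whole there is a reaction energy in electronic energy between the separate, relaxed molecules of the two sides at B3LYP-D3(BJ)/def2-SVP in the gas phase that comes to 3.7 kcal/mol.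

What does PBE0-D3(BJ)/def2-SVP make of those structures? Its single point yields a barrier of 45.2 kcal/mol in electronic energy above the reactant at its lowest located minimum at PBE0-D3(BJ)/def2-SVP//B3LYP-D3(BJ)/def2-SVP in the gas phase. The two sides of the step stand at a reaction energy in electronic energy between the separate, relaxed molecules of the two sides at PBE0-D3(BJ)/def2-SVP//B3LYP-D3(BJ)/def2-SVP in the gas phase that comes to 10.7 kcal/mol. Going from B3LYP-D3(BJ)/def2-SVP to PBE0-D3(BJ)/def2-SVP//B3LYP-D3(BJ)/def2-SVP, in electronic energy in the gas phase, raises the barrier, counted from the reactant at its lowest located minimum, by 5.7 kcal/mol.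

What comes of a change to M06-2X/def2-TZVP? On the saddle point the calculation arrives at a barrier of 47.6 kcal/mol in electronic energy above the reactant at its lowest located minimum at M06-2X/def2-TZVP//B3LYP-D3(BJ)/def2-SVP in the gas phase. The whole step has a reaction energy in electronic energy between the separate, relaxed molecules of the two sides at M06-2X/def2-TZVP//B3LYP-D3(BJ)/def2-SVP in the gas phase that comes to 3.7 kcal/mol. Going from B3LYP-D3(BJ)/def2-SVP to M06-2X/def2-TZVP//B3LYP-D3(BJ)/def2-SVP, in electronic energy in the gas phase, raises the barrier, counted from the reactant at its lowest located minimum, by 8.1 kcal/mol.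

And ωB97M-V/def2-TZVP, on the very structures of the optimisation? Its single point at the saddle point brings a barrier of 46.9 kcal/mol in electronic energy above the reactant at its lowest located minimum at ωB97M-V/def2-TZVP//B3LYP-D3(BJ)/def2-SVP in the gas phase. Across the step stands a reaction energy in electronic energy between the separate, relaxed molecules of the two sides at ωB97M-V/def2-TZVP//B3LYP-D3(BJ)/def2-SVP in the gas phase that comes to 5.0 kcal/mol. Going from B3LYP-D3(BJ)/def2-SVP to ωB97M-V/def2-TZVP//B3LYP-D3(BJ)/def2-SVP, in electronic energy in the gas phase, raises the barrier, counted from the reactant at its lowest located minimum, by 7.4 kcal/mol.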